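Which groups sit at the reacting atoms in `COC(=O)c1ccc(/[C:6](=[N:9]\C)[N:5]=[N+:7]=[N-:1])cc1>>COC(=O)c1ccc(-[c:6]2[n:9](C)[n:1][n:7][n:5]2)cc1`?

As drawn, from left to right, this step is an azide-tetrazole ring closure.

C6 bears a benzene ring, and that ring carries a methyl ester group para to C6. N9 is joined to C6 by a double bond and bears a methyl group. N5, the azide nitrogen attached to C6, is held there by a single bond. N7 is the central azide nitrogen, with a formal positive charge, and N1 is the terminal one, with a formal negative charge.

What is the product? It is a tetrazole: a five-membered ring of one carbon and four nitrogens, drawn with no formal charges. The benzene ring stands on the ring carbon, and the methyl group stands on a ring nitrogen.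

How do the two atoms that become bonded relate to each other in the reactant? N9 and N1 lie in one molecule, linked through C6, N5 and N7. One molecule therefore gives one molecule, and reactant and product are isomers.

Which bonds change between the labelled atoms? N9-N1 forms and closes the ring, which runs C6, N9, N1, N7, N5. C6-N5 gains double-bond character, and N9-C6 and N5-N7 each drop to a single bond. N1, terminal in the azide group, is bonded to both N7 and N9 in the product.

Nothing was optimised in a solvent model: the gas-phase geometries are kept, and the energy in such a model is computed on them as they are; every barrier is taken from the reactant at its lowest located minimum; barriers are told in electronic energy, at B3LYP-D3(BJ)/def2-SVP. In the gas phase this step's barrier is 13.1 kcal/mol; in a conductor-like polarizable continuum model of acetonitrile it is 12.6 kcal/mol, a shift of -0.5 kcal/mol with the change of medium. Among the steps counted for the class, 414 in all, a median shift of -1.2 kcal/mol is found, and a span of -1.8 kcal/mol to -0.5 kcal/mol for eight of ten; this step is one of the counted; it lies at the upper edge of that span. Where a further step of this class comes in, its barrier in the gas phase less 1.2 kcal/mol stands for the one in the conductor-like model of acetonitrile; the margin that goes with the estimate is 0.7 kcal/mol, the span's greatest distance from the median; the margin is as wide as the shift scatters in the class and says nothing of a model's accuracy; with 0.7 kcal/mol of margin on 1.2 kcal/mol, eight cases of ten share the sign of the shift, while its size runs from -1.8 kcal/mol to -0.5 kcal/mol. On the present step 13.1 kcal/mol less 1.2 kcal/mol comes out at 11.9 kcal/mol, while the conductor-like model of acetonitrile gives 12.6 kcal/mol, a distance of 0.7 kcal/mol, inside the margin; had nothing been taken off, only 0.5 kcal/mol would lie between the two: this step is served better without the rule.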